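`CC[C@@:4]1(CC(=O)OC)[CH2:5][C:6](=O)[O:9]1>>CC[C:4](CC(=O)OC)=[O:9].O=[C:6]=[CH2:5]`

`CC[C@@:4]1(c2ccccc2OC)[CH2:5][C:6](=O)[O:9]1>>CC[C:4](c1ccccc1OC)=[O:9].O=[C:6]=[CH2:5]`

The pair shown is made of two reactions of a single class: from left to right as drawn, a [2+2] cycloreversion of a beta-lactone to a ketene and a carbonyl compound each time.

One group differs between the two structures: the (methoxycarbonyl)methyl member carries a (methoxycarbonyl)methyl group on C4, and the 2-methoxyphenyl member carries a 2-methoxyphenyl group on that atom. The left-hand side of each reaction is a single molecule with a four-membered ring. That ring runs through C4, C5, C6 and O9, and C6 also bears a carbonyl oxygen outside the ring. The right-hand side of each reaction is two separate molecules: a ketene made up of C5, C6 and the oxygen on C6, and a carbonyl compound that holds C4 and O9. Two ring bonds break, C5-C4 and O9-C6, and neither is present on the right-hand side. C4-O9 rises to a double bond, and C5-C6 rises to a double bond. In the (methoxycarbonyl)methyl member, a methylene carbon joins the group to C4, and the ester group stands on that methylene carbon, one atom further off. In the 2-methoxyphenyl member, a carbon of the phenyl ring is bonded directly to C4, and the methoxy group stands on the neighbouring ring carbon. On the left-hand side, each group therefore sits on an atom whose bonds change. On the right-hand side, each group is still on C4, now the carbonyl carbon double-bonded to O9. Neither group is part of the ketene.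

Structures are not part of the comparison: reactants and products are the gas-phase ones in both media; lower means more negative or less positive, and a lower member is named only where the two differ by more than 1.0 kcal/mol; right-hand side less left-hand side, taken between the separate, relaxed molecules of the two sides: that is either member's reaction energy; the level B3LYP-D3(BJ)/def2-SVP and electronic energy are common to the four reaction energies.

The reaction energies in the gas phase are 29.4 kcal/mol (the (methoxycarbonyl)methyl member) and 28.5 kcal/mol (the 2-methoxyphenyl member), 0.9 kcal/mol from each other: no lower member is named.

The (methoxycarbonyl)methyl member's reaction energy in a conductor-like polarizable continuum model of toluene amounts to 29.6 kcal/mol, the 2-methoxyphenyl member's to 28.3 kcal/mol; the difference comes to 1.3 kcal/mol, and the lower value belongs to the 2-methoxyphenyl member.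

The difference, the 2-methoxyphenyl member's reaction energy less the (methoxycarbonyl)methyl member's, is what a formal exchange would cost or give: the 2-methoxyphenyl member's reaction forwards together with the (methoxycarbonyl)methyl member's backwards.

On going from the gas phase to the conductor-like model of toluene the reaction energy of the (methoxycarbonyl)methyl member shifts by +0.2 kcal/mol, the one of the 2-methoxyphenyl member by -0.2 kcal/mol; the difference reads -0.9 kcal/mol in the gas phase and -1.3 kcal/mol in the conductor-like model of toluene and so changes by 0.4 kcal/mol.

In this class, where 170 pairs of 138 reactions are counted, a pair's difference changes by a median of 0.2 kcal/mol, against 0.2 kcal/mol for a reaction energy alone, both as sizes; in eight pairs out of ten the change is 0.5 kcal/mol or less; a lower member is named in the gas phase in 136 pairs; in the conductor-like model of toluene that member stays lower in 135, gives way in none, and the call is too close in 1; this pair was itself counted.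

For one more pair from the class, the difference in the gas phase serves as the estimate in the conductor-like model of toluene, to within 0.5 kcal/mol eight times out of ten; the ranking is kept in 135 of 136 ranked pairs; single reaction energies are shifted no more than differences in this class: 0.2 kcal/mol against 0.2 kcal/mol in the median; the 0.5 kcal/mol reflects how the differences scatter, not how accurate the continuum model is.

Held against that rule, this pair's difference changes by 0.4 kcal/mol, within the rule's 0.5 kcal/mol; in the gas phase no lower member can be named, while in the conductor-like model of toluene the 2-methoxyphenyl member lies lower.

How often such an estimate holds was counted on some computed cases of the class; for further cases it may hold less often.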